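Start with the drawing, `[N-:8]=[N+:6]=[O:3].COC(=O)CC[C:4]#[CH:1]>>COC(=O)CC[c:4]1[n:8][n:6][o:3][cH:1]1`. C1 is the terminal alkyne carbon and bears one hydrogen. C4, the internal alkyne carbon, bears a chain of two methylene groups ending in the methyl ester group, whose carbonyl carbon is three bonds from C4. As drawn, from left to right, this step is a 1,3-dipolar cycloaddition of nitrous oxide to an alkyne. On the nitrous oxide, N8 is the terminal nitrogen with the formal negative charge, N6 is the central nitrogen with the formal positive charge, and O3 is the oxygen at the other end, double-bonded to N6. Two bonds form, and I want them straight by label: O3-C1 and N8-C4. The oxygen end goes to the carbon with the hydrogen, the nitrogen end to the carbon with the chain. O3-N6 drops to a single bond. C1-C4, drawn triple in the alkyne, is a double bond of the new ring in the product. That ring is five-membered: O3 now bears C1, N8 now bears C4, and neither nitrogen carries a formal charge. Both barriers are electronic energies in the gas phase, counted from the separated molecules, on geometries from B3LYP-D3(BJ)/def2-SVP. This step's barrier reads 28.0 kcal/mol at B3LYP/def2-SVP and 23.2 kcal/mol at B3LYP-D3(BJ)/def2-SVP, a move by -4.8 kcal/mol. In its class, 119 steps computed alike, the same change comes to -4.4 kcal/mol in the median and to between -5.2 kcal/mol and -3.9 kcal/mol in eight of ten: this step lies inside that span. What carries over to a next step computed alike is the barrier at B3LYP/def2-SVP plus the class's median, with an allowance of 0.8 kcal/mol, as an estimate of the barrier at B3LYP-D3(BJ)/def2-SVP: among the steps counted the allowance covered eight of ten or more. The bare distance between this step's two barriers is 4.8 kcal/mol; with the median added the sum reads 23.6 kcal/mol and misses by 0.4 kcal/mol: within the allowance. This step belongs to the 119 steps counted.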